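In `Clc1ccc([C:2]2(c3ccc(Cl)cc3)[N:5]=[N:4][CH2:9][S:3]2)cc1>>Clc1ccc([C-:2](c2ccc(Cl)cc2)[S+:3]=[CH2:9])cc1.[N:5]#[N:4]`, which bonds have to be made and broken, and how is the barrier of this step corrected? As drawn, from left to right, this step is a loss of dinitrogen from a 2,5-dihydro-1,3,4-thiadiazole to a reactive thiocarbonyl ylide, which goes on to a thiirane in the Barton-Kellogg olefination.

Two bonds have to break, C9-N4 and N5-C2, and no pair of atoms unbonded in the reactant becomes bonded in the drawn products. The reactant `Clc1ccc([C:2]2(c3ccc(Cl)cc3)[N:5]=[N:4][CH2:9][S:3]2)cc1` holds a five-membered ring of C2, S3, C9, N4 and N5. C2 is a saturated carbon with four single bonds: to S3, to N5 and to two benzene rings, each of which carries a chlorine para to its point of attachment. S3 links C2 to C9, a methylene carbon with two hydrogens. C9 is bonded to N4, and N4 is joined to N5 by a double bond, the only double bond of the five-membered ring.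

The two nitrogens end as dinitrogen `[N:5]#[N:4]`, in which N4-N5 rises to a triple bond. The other product `[CH2:9]=[S+:3][C-:2](c1ccc(Cl)cc1)c1ccc(Cl)cc1` is open-chain: C9-S3 rises to a double bond, S3 bears a formal positive charge, and C2, which carries both chlorophenyl rings, bears a formal negative charge.

Harmonic frequencies, geometries and energies all come from B3LYP-D3(BJ)/def2-SVP, gas phase; both barriers are heights above the reactant at its lowest located minimum; throughout this class one molecule passes through the saddle point. Zero-point energy is what a molecule's vibrations keep at absolute zero; a barrier takes in its change from starting point to saddle point. -2.3 kcal/mol: that is the correction of this step, whose barrier is 19.4 kcal/mol in electronic energy and 17.1 kcal/mol with zero-point energy. A median correction of -2.5 kcal/mol comes from 36 counted steps of the class; the range -2.8 kcal/mol to -2.3 kcal/mol covers four of five; the step told here lies at the upper end of that range. Take 2.5 kcal/mol off a further step's electronic barrier to estimate its barrier with zero-point energy; of the class's counted steps at least four in five lay within the margin, 0.3 kcal/mol. Here: 16.9 kcal/mol with the median correction, 17.1 kcal/mol by the calculation: 0.2 kcal/mol apart, inside the margin.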